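Student: When `CC(C)=C=O` meets `C#CCl`, which carbon of the triple bond ends up bonded to the carbonyl carbon?

Tutor: Let us begin with what the two possible paths share. Both start from the same pair of molecules, `C[C:4](C)=[C:5]=O` and `Cl[C:6]#[CH:8]`. In the first molecule, C4 carries the two methyl groups and C5 carries the oxygen. In the second, C6 carries the chlorine and C8 carries the hydrogen. On either path, two new bonds form in the same step, and C4-C5 drops to a single bond while the triple bond between C6 and C8 becomes a double bond. Each product is drawn as a four-membered ring with a carbonyl group and a chlorine on a ring double bond.

The fork lies in the pairing of the atoms. On the substituted carbon to carbonyl carbon path, the chlorine-bearing C6 joins C5, and C8 joins C4: `C[C:4](C)=[C:5]=O.Cl[C:6]#[CH:8]>>C[C:4]1(C)[C:5](=O)[C:6](Cl)=[CH:8]1`. On the unsubstituted carbon to carbonyl carbon path, C8 joins C5, and C6 joins C4: `C[C:4](C)=[C:5]=O.Cl[C:6]#[CH:8]>>C[C:4]1(C)[C:5](=O)[CH:8]=[C:6]1Cl`. The two products, `CC1(C)C=C(Cl)C1=O` and `CC1(C)C(=O)C=C1Cl`, are isomers, and you can tell them apart by asking which ring atom sits next to the carbonyl carbon.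

Before we follow the paths, one note on terms: the bond orders are of Wiberg's kind, in the IAO basis and the charges are IAO charges, at B3LYP-D3(BJ)/def2-SVP. That leaves three open questions. How far has each new bond come at each transition state? How high is each barrier above the shared start? And what sets the two transition states apart?

Take the substituted carbon to carbonyl carbon path. Its saddle point has lengths of 2.91 Å for C4-C8 and 1.79 Å for C5-C6 at the transition state of the substituted carbon to carbonyl carbon path. Of the two new bonds, which has come further? At the transition state of the substituted carbon to carbonyl carbon path, C5-C6 is further along than C4-C8.

Now ask the same of the other pairing. The saddle point of the unsubstituted carbon to carbonyl carbon path has lengths of 2.97 Å for C4-C6 and 1.73 Å for C5-C8 at the transition state of the unsubstituted carbon to carbonyl carbon path. Again, which new bond has come further? At the transition state of the unsubstituted carbon to carbonyl carbon path, C4-C6 is less advanced than C5-C8.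

Next come the heights, and with them a convention: what follows is electronic energy at ωB97M-V/def2-TZVP on geometries from B3LYP-D3(BJ)/def2-SVP in the gas phase wherever nothing else is named, with each barrier counted from the separated molecules. Both barriers start from one common zero. In the calculation, going from the substituted carbon to carbonyl carbon path to the unsubstituted carbon to carbonyl carbon path lowers the barrier in electronic energy above the separated molecules at ωB97M-V/def2-TZVP//B3LYP-D3(BJ)/def2-SVP in the gas phase by 1.3 kcal/mol, from 31.0 kcal/mol to 29.7 kcal/mol. Setting the two paths side by side, the unsubstituted carbon to carbonyl carbon path is favoured over the substituted carbon to carbonyl carbon path, of the paths computed.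

What, then, sets the two transition states apart? Begin with their place along the reaction: the transition state is early in both paths. Now look at the carbon with the two methyl groups: the charge on C4 at the transition state of the unsubstituted carbon to carbonyl carbon path, -0.10 e, is more negative than that at the transition state of the substituted carbon to carbonyl carbon path, -0.07 e. And the carbonyl carbon? The charge on C5 at the transition state of the substituted carbon to carbonyl carbon path, 0.32 e, and that at the transition state of the unsubstituted carbon to carbonyl carbon path, 0.30 e, are about the same.

The two carbons of the former triple bond deserve a look as well. The calculation has a charge of -0.05 e on C6 at the transition state of the substituted carbon to carbonyl carbon path, and beside it a charge of -0.15 e on C8. The partner path has a charge of -0.05 e on C6 at the transition state of the unsubstituted carbon to carbonyl carbon path, and beside it a charge of -0.18 e on C8.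

What about the two ring products themselves? The reaction energy in electronic energy between the separate, relaxed molecules of the two sides at ωB97M-V/def2-TZVP//B3LYP-D3(BJ)/def2-SVP in the gas phase on the unsubstituted carbon to carbonyl carbon path, -53.2 kcal/mol, is lower than that on the substituted carbon to carbonyl carbon path, -50.6 kcal/mol.

Finally, here are the barrier heights again, for you to weigh beside the gap we met earlier: the barrier in electronic energy above the separated molecules at B3LYP-D3(BJ)/def2-SVP in the gas phase on the unsubstituted carbon to carbonyl carbon path, 21.0 kcal/mol, is lower than that on the substituted carbon to carbonyl carbon path, 24.1 kcal/mol.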